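Bonds to make and break, read from `CC/[CH:7]=[CH:4]/[CH2:5][Se@@:9](C)=[O:8]>>CC[C@@H:7]([CH:4]=[CH2:5])[O:8][Se:9]C`: C7-O8 is new on the right, and C5-Se9 is gone. The step drawn here, read from left to right, is a [2,3]-sigmatropic rearrangement of an allylic sulfoxide or selenoxide (the Mislow-Evans type).

Left side: an open-chain allylic selenoxide. Se9 bears a methyl group, the doubly bonded oxygen O8 and the methylene carbon C5. The chain runs from C5 through C4 to C7, with the double bond between C4 and C7 drawn trans; C7 carries an ethyl group and one hydrogen. Se9 is the drawn stereocentre on this side.

Right side: a selenenate ester, with O8 between Se9 and C7. C7 is the drawn stereocentre here, carrying the ethyl group, its hydrogen, O8 and a vinyl group made of C4 and C5, with C5 as the methylene end. Se9-O8 drops to a single bond. C7-C4 drops to a single bond. C4-C5 rises to a double bond.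

Each reaction energy is taken between the reactant and the product, each at its lowest located minimum; the geometries come from B3LYP-D3(BJ)/def2-SVP and stay the same at both levels; electronic energies in the gas phase are used throughout. From B3LYP-D3(BJ)/def2-SVP to ωB97M-V/def2-TZVP this step's reaction energy goes from -18.4 kcal/mol to -15.6 kcal/mol; the shift is +2.8 kcal/mol. In this class, with 139 steps counted, the median shift is +8.8 kcal/mol and eight of ten fall between +2.1 kcal/mol and +10.7 kcal/mol; this step is among those counted and lies inside that span. With a further step of this class in hand, the reaction energy at ωB97M-V/def2-TZVP is estimated as the one at B3LYP-D3(BJ)/def2-SVP plus 8.8 kcal/mol, give or take 6.7 kcal/mol, as far as that span reaches from the median; what the margin covers is the shift's spread among the counted steps, not the error of either level. On this step: -18.4 kcal/mol plus 8.8 kcal/mol gives -9.6 kcal/mol; the value computed at ωB97M-V/def2-TZVP is -15.6 kcal/mol, a gap of 6.0 kcal/mol, inside the margin.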